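Here is the step on the board, so read it with me: `C[S:8][O:6][C:4]1([C:1]#[C:2]c2ccc(C#N)cc2)CCC1>>C[S@:8](=[O:6])[C:2](c1ccc(C#N)cc1)=[C:1]=[C:4]1CCC1`. What was the forecaster's first thought on seeing these structures? The forecaster pictured S8 swinging onto C2 while C4-O6 let go, with no charged or radical intermediate along the way.

The step drawn here, read from left to right, is a [2,3]-sigmatropic rearrangement of a propargylic sulfenate to an allenyl sulfoxide.

Now read the drawing for yourself. In the reactant, S8 carries a methyl group and is bonded to O6. O6 is bonded to C4, a carbon of a four-membered ring. C4 also holds the alkyne, with C1 next to it and C2 at the far end, and C2 bears the aryl ring with its cyano group. C2-S8 forms and C4-O6 breaks. In the product, S8 and O6 share a double bond, and C2, C1 and C4 make up the allene. The reacting atoms S8, O6, C4, C1 and C2 form a ring of five atoms at the transition state.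

What would you make of that trade? The forecaster reasoned that the step should run strongly downhill, since weak single bonds to oxygen would give way to a strong sulfur-oxygen double bond and a carbon-sulfur bond. It reasoned that the transition state should therefore lie on the reactant side. The forming bond should still be long there, and the breaking bond should be only modestly stretched. The forecaster judged the carbon-oxygen bond at the fully substituted C4 to be weak already. It also expected the aryl ring with its cyano group to delocalize negative character on C2. That should lower the barrier and let the carbon-sulfur bond stay long at the saddle point. The forecaster concluded that the transition state would be early. It guessed a figure for the barrier and one for each of the two distances.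

So how high is the climb? Unless the sentence names something else, read every energy as enthalpy at ωB97M-V/def2-TZVP on geometries from B3LYP-D3(BJ)/def2-SVP in the gas phase and every barrier as measured from the minimum at the reactant end of the path. The calculation gives a barrier of 20.1 kcal/mol at ωB97M-V/def2-TZVP//B3LYP-D3(BJ)/def2-SVP in the gas phase, in enthalpy, above the minimum at the reactant end of the path. The blind forecast of 19.0 kcal/mol for the barrier in enthalpy above the minimum at the reactant end of the path at ωB97M-V/def2-TZVP//B3LYP-D3(BJ)/def2-SVP in the gas phase was 1.1 kcal/mol too low, which counts as a hit. For the step as a whole, it reports a reaction energy of 2.0 kcal/mol at ωB97M-V/def2-TZVP//B3LYP-D3(BJ)/def2-SVP in the gas phase, in enthalpy, between the minima at the two ends of the path. At this level and between these minima, the forecast that the step would run strongly downhill does not hold.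

Now look at the saddle point itself, and begin with the bond that breaks. The reactant has a C4-O6 distance of 1.42 Å at the reactant end of the path, and the optimised transition state has a C4-O6 distance of 1.85 Å at the transition state. The forecast of 1.98 Å for C4-O6 was 0.13 Å too long, which counts as a hit.

What about the bond that forms? The product has a C2-S8 distance of 1.88 Å at the product end of the path, and the transition state has a C2-S8 distance of 2.22 Å at the transition state. The forecast of 2.40 Å for C2-S8 was 0.18 Å too long.

How far has the electronic change come at that point? The charges are IAO charges and the bond orders are of Wiberg's kind, in the IAO basis, at B3LYP-D3(BJ)/def2-SVP. For the two bonds on the drawn list, the saddle point shows a bond order of 0.45 for C2-S8 at the transition state and a bond order of 0.47 for C4-O6. Around the rest of the ring of reacting atoms you find a bond order of 1.35 for C1-C4, a bond order of 1.10 for O6-S8 and a bond order of 2.17 for C2-C1.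

And the charges? On the sulfur atom the calculation places a charge of 0.32 e on S8 at the reactant end of the path and a charge of 0.72 e on S8 at the transition state. Its oxygen neighbour carries a charge of -0.50 e on O6 at the reactant end of the path and a charge of -0.66 e on O6 at the transition state.

What does the path look like overall? Along the path the bonds change in one stage. Where does the saddle point stand on it? C2-S8 has made 59% of its change in bond order at the transition state, and C4-O6 has made 50% of its change in bond order. On average the two forming and breaking bonds stand at 55% of their change in bond order. The blind forecast that the transition state would be early does not hold: this is a central transition state. By experiment this kind of rearrangement runs downhill, even where a calculation makes it uphill: in solution, propargylic sulfenates as a rule turn wholly into the allenyl sulfoxides.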